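Question: for the step below, how high is the barrier, how long are the two forming bonds at the transition state, and where on the path does that transition state stand?

The forecaster saw the structures, the bonds that change, the level and the medium, and it saw no number of the calculation. The step as drawn is `[N-:3]=[N+:5]=[O:9].Brc1ccc(C[C:4]#[CH:8])cc1>>Brc1ccc(C[c:4]2[n:3][n:5][o:9][cH:8]2)cc1`. The step drawn here, read from left to right, is a 1,3-dipolar cycloaddition of nitrous oxide to an alkyne. Partner A is `[N-:3]=[N+:5]=[O:9]`, which bears N3, N5 and O9, and partner B is `[CH:8]#[C:4]Cc1ccc(Br)cc1`, which bears C4 and C8. In partner A, N5 stands between N3 and O9. In partner B, C8 carries the terminal hydrogen, and C4 carries the methylene group that joins the bromophenyl ring. Two bonds form, O9-C8 and N3-C4. The product holds a five-membered ring of C4, N3, N5, O9 and C8.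

The forecaster reasoned that bending the linear partner A into the required geometry would cost a great deal of energy. It thought partner B would be only weakly activated by the ordinary alkyl substituent on C4. The forecaster argued that both partners would lose much of their pi bonding before the new bonds gave anything back. It expected the cost of bringing two molecules together to push the free energy barrier up further. The forecaster inferred its barrier from these costs. The forecaster reasoned that N3 would engage C4 as the more nucleophilic end of partner A, a premise that is probably mistaken, since in nitrous oxide that end is usually taken to be the oxygen. On that premise it judged oxygen a poorer partner for bond formation and expected O9 to meet C8 at a greater distance. The forecaster pictured the transition state roughly midway between reactants and ring, with partner B only partly bent.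

Now to the calculation, and to the height of the step. Here energies are given in free energy (low modes after Grimme, 1 atm) at M06-2X/def2-TZVP//B3LYP-D3(BJ)/def2-SVP in the gas phase and a barrier is counted from the separated molecules, unless something else is named. The climb to the saddle point can be split into distortion and interaction, and the 30.2 kcal/mol of electronic energy to distort partner A, the 9.4 kcal/mol of electronic energy to distort partner B and the electronic interaction energy of -16.0 kcal/mol between them add up to the barrier of 23.6 kcal/mol in electronic energy above the separated molecules at B3LYP-D3(BJ)/def2-SVP in the gas phase. For the free energy of the climb, the barrier in free energy (low modes after Grimme, 1 atm) above the separated molecules in the gas phase, always with the saddle point and the minima on both sides as optimised at B3LYP-D3(BJ)/def2-SVP, comes to 34.2 kcal/mol at B3LYP-D3(BJ)/def2-SVP, 37.1 kcal/mol at B3LYP-D3(BJ)/def2-TZVP, 37.0 kcal/mol at PBE0-D3(BJ)/def2-TZVP, 42.1 kcal/mol at ωB97X-D/def2-TZVP and 42.9 kcal/mol at M06-2X/def2-TZVP. The blind forecast of 41.0 kcal/mol for the barrier in free energy (low modes after Grimme, 1 atm) above the separated molecules at M06-2X/def2-TZVP//B3LYP-D3(BJ)/def2-SVP in the gas phase turned out 1.9 kcal/mol too low, which counts as a hit. Between the two ends of the step lies a reaction energy that comes to -27.0 kcal/mol between the separate, relaxed molecules of the two sides, in free energy (low modes after Grimme, 1 atm) at M06-2X/def2-TZVP//B3LYP-D3(BJ)/def2-SVP in the gas phase.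

The geometry comes next. The optimised saddle point has N3-C4 measuring 2.05 Å at the transition state. The forecast of 2.15 Å for N3-C4 turned out 0.10 Å too long, which counts as a hit. At the oxygen end of partner A, the same structure has O9-C8 measuring 2.12 Å. The forecast of 2.35 Å for O9-C8 turned out 0.23 Å too long. In the finished ring the calculation has N3-C4 measuring 1.38 Å at the product end of the path and O9-C8 measuring 1.33 Å.

What remains is the place of the saddle point on the path. For what follows, charges are IAO charges and bond orders are Wiberg bond orders in the IAO basis, at B3LYP-D3(BJ)/def2-SVP. Between the partners, partner B has given up 0.10 e of charge at the transition state, and partner A has taken up 0.10 e of charge at the transition state. On the orbital side, the gap from the HOMO of partner B to the LUMO of partner A at B3LYP-D3(BJ)/def2-SVP, 6.1 eV, is smaller than the gap from the HOMO of partner A to the LUMO of partner B at B3LYP-D3(BJ)/def2-SVP, 8.6 eV. The new bonds appear as O9-C8 with a bond order of 0.30 at the transition state and N3-C4 with a bond order of 0.36. The bonds present from the start stand as O9-N5 with a bond order of 1.43, N5-N3 with a bond order of 2.13 and C8-C4 with a bond order of 2.48. In terms of progress, O9-C8 has made 25% of its change in bond order, and N3-C4 has made 30% of its change in bond order. Counted over both, the two forming bonds have made 27% of their change in bond order on average. As to the place on the path, the blind forecast that the transition state would be central does not hold: the transition state is early.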